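`C=[C:7](N)/[C:3](N)=[C:2](/C)[O:6]C`

The ring of four atoms in which the bonds change is made of C7, C3, C2 and O6, and all four can be found in the reaction as drawn: `C=[C:7](N)/[C:3](N)=[C:2](/C)[O:6]C>>C=[C:7](N)[O:6]C.C[C:2]#[C:3]N`.

Ahead of any number, what can be read off these structures alone? In the reactant a chain runs O6, C2, C3, C7. C2 carries a methyl group and the methoxy oxygen O6. C3 carries an amino group and stands double-bonded to C2. C7 carries an amino group and a methylene end. On the right of the arrow, O6 stands on C7, and C2 and C3 are joined by a triple bond. The chain closes on itself with one new bond: C7-O6 forms. Two bonds break: C3-C7 is lost, and C2-O6 is lost. Two separate molecules are the result.

That account says which bonds change and leaves everything else open. Three things have to be known. How high does the path climb? Where on the path does the transition state lie? And do these bonds change together, or one after the other?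

Answers need a common footing. Unless something else is named, an energy here is an electronic energy at B3LYP-D3(BJ)/def2-SVP in the gas phase, and a barrier is counted from the minimum at the reactant end of the path. For the bonds, by bond order is meant the Wiberg bond order in the IAO basis, by charge the IAO charge.

The place to start is on the climb, with three distances in view: the gap between C7 and O6, and the two bonds that have to go. 27% into the stretch of the path in which the bonds change, the electronic energy at B3LYP-D3(BJ)/def2-SVP in the gas phase stands at 72.9 kcal/mol above the minimum at the reactant end of the path; C7-O6 is 1.81 Å long (bond order 0.29), C3-C7 is 1.55 Å long (0.90), C2-O6 is 1.66 Å long (0.77).

Now the top of the climb. What has to be established is where it lies, and how the same distances look there. The transition state comes at 51% of the stretch of the path in which the bonds change, and judged by how far the bond changes have come, the transition state is central. The structure at that place deserves the same inspection as the one before. 51% into the stretch of the path in which the bonds change, the electronic energy at B3LYP-D3(BJ)/def2-SVP in the gas phase stands at 91.5 kcal/mol above the minimum at the reactant end of the path; C7-O6 is 1.56 Å long (bond order 0.69), C3-C7 is 1.65 Å long (0.71), C2-O6 is 1.96 Å long (0.37).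

Which of these changes have gone further at the saddle point? C7-O6 and C2-O6 are about equally far along at the transition state, and at the transition state, C3-C7 is less advanced than C2-O6.

How high is this saddle point? A sceptic asks for a second figure on that height. The calculation gives a barrier in electronic energy above the minimum at the reactant end of the path at B3LYP-D3(BJ)/def2-SVP in the gas phase that comes to 91.5 kcal/mol. Beside it stands a barrier in electronic energy above the minimum at the reactant end of the path at ωB97M-V/def2-TZVP//B3LYP-D3(BJ)/def2-SVP in the gas phase that comes to 95.1 kcal/mol.

How many stages does the path have, and in what sequence do the bonds move? The path has a single stage. As for the sequence, along the path C7-O6 and C2-O6 change together, and along the path C2-O6 changes before C3-C7. At what place on the path does each bond reach the midpoint of its change? C7-O6 reaches half of its change at 41% of the stretch of the path in which the bonds change, C2-O6 reaches half of its change at 44% of that stretch, and C3-C7 reaches half of its change at 67% of that stretch.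

What is left to inspect is the far side of the saddle point: how much of C3-C7 and C2-O6 remains, and what has become of C7-O6? 99% into the stretch of the path in which the bonds change, the electronic energy at B3LYP-D3(BJ)/def2-SVP in the gas phase stands at 59.4 kcal/mol above the minimum at the reactant end of the path; C7-O6 is 1.38 Å long (bond order 0.98), C3-C7 is 2.32 Å long (0.07), C2-O6 is 2.38 Å long (0.02). The point at 99% of that stretch is not the path's end: its energy stands 26.8 kcal/mol above the minimum at the product end of the path. The path closes with a reaction energy of 32.6 kcal/mol in electronic energy between the minima at the two ends of the path at B3LYP-D3(BJ)/def2-SVP in the gas phase.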